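`C1CC1[C:3]([CH:9]=[CH2:2])=[CH2:1].CC(=O)OC[CH:7]=[O:4]`

Let us begin with what stands on the board. We have a diene whose inner carbon C3 carries a cyclopropyl group; C3 is bonded to the methylene end C1 and to C9, and C9 is bonded to the other methylene end, C2. Our partner is an aldehyde whose carbon C7 carries an acetoxymethyl group and is double-bonded to O4. We write the reaction as `C1CC1[C:3]([CH:9]=[CH2:2])=[CH2:1].CC(=O)OC[CH:7]=[O:4]>>CC(=O)OC[C@H:7]1[CH2:1][C:3](C2CC2)=[CH:9][CH2:2][O:4]1`.

As drawn, from left to right, this step is a hetero-Diels-Alder reaction of a diene with a heterodienophile.

We can read the bond changes from the drawing. Two bonds form, C1-C7 and C2-O4. C3-C9 rises to a double bond. C1-C3 drops to a single bond, C9-C2 drops to a single bond, and C7-O4 drops to a single bond. The product carries a ring of six atoms.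

What height should we guess from the structures alone? The forecaster reasoned that the cyclopropyl group on C3 should lower the barrier somewhat. It reasoned that the acetoxymethyl group should make C7 more electrophilic. The forecaster expected a carbonyl dienophile lacking a catalyst to face a barrier above that of an all-carbon cycloaddition with an electron-poor alkene. The forecaster expected a downhill step because two pi bonds become two sigma bonds. It reasoned that giving up the strong carbon-oxygen double bond should leave the step less downhill than the all-carbon case.

Now we need a convention: unless the sentence names something else, read every energy as electronic energy at ωB97M-V/def2-TZVP on geometries from B3LYP-D3(BJ)/def2-SVP in the gas phase and every barrier as measured from the separated molecules. On the question of height, the calculation gives a barrier of 19.7 kcal/mol above the separated molecules, in electronic energy at ωB97M-V/def2-TZVP//B3LYP-D3(BJ)/def2-SVP in the gas phase. The blind forecast of 26.0 kcal/mol for the barrier in electronic energy above the separated molecules at ωB97M-V/def2-TZVP//B3LYP-D3(BJ)/def2-SVP in the gas phase lies 6.3 kcal/mol over the calculated value.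

Let us walk along the kinds of energy. Next on the board we write a barrier of 21.7 kcal/mol above the separated molecules, in electronic energy with zero-point energy at ωB97M-V/def2-TZVP//B3LYP-D3(BJ)/def2-SVP in the gas phase. Then comes a barrier of 20.9 kcal/mol above the separated molecules, in enthalpy at ωB97M-V/def2-TZVP//B3LYP-D3(BJ)/def2-SVP in the gas phase. The free energy brings a barrier of 35.1 kcal/mol above the separated molecules, in free energy (harmonic, 1 atm) at ωB97M-V/def2-TZVP//B3LYP-D3(BJ)/def2-SVP in the gas phase. With the other treatment of the soft vibrations we have a barrier of 36.0 kcal/mol above the separated molecules, in free energy (low modes after Grimme, 1 atm) at ωB97M-V/def2-TZVP//B3LYP-D3(BJ)/def2-SVP in the gas phase.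

A standard state names the reference at which each species is counted, and for a free energy of dissolved molecules that reference is the molar concentration.

We note a barrier of 33.2 kcal/mol above the separated molecules, in free energy (harmonic, 1 M) at ωB97M-V/def2-TZVP//B3LYP-D3(BJ)/def2-SVP in the gas phase. Beside it we place a barrier of 34.1 kcal/mol above the separated molecules, in free energy (low modes after Grimme, 1 M) at ωB97M-V/def2-TZVP//B3LYP-D3(BJ)/def2-SVP in the gas phase.

Now we keep the geometries and vary the method: the barrier in electronic energy above the separated molecules in the gas phase, always with the saddle point and the minima on both sides as optimised at B3LYP-D3(BJ)/def2-SVP, comes to 13.8 kcal/mol at B3LYP-D3(BJ)/def2-SVP, 22.2 kcal/mol at B3LYP/6-31G(d), 18.3 kcal/mol at M06-2X/6-311+G(d,p), 15.7 kcal/mol at M06-2X/6-31G(d) and 19.7 kcal/mol at ωB97M-V/def2-TZVP. Written as a difference, with B3LYP-D3(BJ)/def2-SVP as the reference, B3LYP/6-31G(d)//B3LYP-D3(BJ)/def2-SVP gives a barrier, counted from the separated molecules, that is 8.4 kcal/mol higher, in electronic energy in the gas phase. Likewise, with B3LYP-D3(BJ)/def2-SVP as the reference, M06-2X/6-311+G(d,p)//B3LYP-D3(BJ)/def2-SVP gives a barrier, counted from the separated molecules, that is 4.5 kcal/mol higher, in electronic energy in the gas phase. In the same way, with B3LYP-D3(BJ)/def2-SVP as the reference, M06-2X/6-31G(d)//B3LYP-D3(BJ)/def2-SVP gives a barrier, counted from the separated molecules, that is 1.9 kcal/mol higher, in electronic energy in the gas phase.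

We add the continuum media last. For the polar medium, going from the gas phase to a conductor-like polarizable continuum model of acetonitrile at B3LYP-D3(BJ)/def2-SVP, in electronic energy, moves the barrier, counted from the separated molecules, by 0.9 kcal/mol: the two values count as about the same. Going from the gas phase to the SMD (solvation model based on density) continuum model of acetonitrile at B3LYP-D3(BJ)/def2-SVP, in electronic energy, raises the barrier, counted from the separated molecules, by 1.1 kcal/mol. For the other solvent, going from the gas phase to a conductor-like polarizable continuum model of toluene at B3LYP-D3(BJ)/def2-SVP, in electronic energy, moves the barrier, counted from the separated molecules, by 0.5 kcal/mol: the two values count as about the same. Going from the gas phase to the SMD (solvation model based on density) continuum model of toluene at B3LYP-D3(BJ)/def2-SVP, in electronic energy, moves the barrier, counted from the separated molecules, by 0.9 kcal/mol: the two values count as about the same.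

The step leads to a reaction energy that comes to -25.0 kcal/mol between the minima at the two ends of the path, in electronic energy at ωB97M-V/def2-TZVP//B3LYP-D3(BJ)/def2-SVP in the gas phase. We also write down a reaction energy that comes to -24.6 kcal/mol between the minima at the two ends of the path, in electronic energy at B3LYP-D3(BJ)/def2-SVP in the gas phase. The board then shows a reaction energy that comes to -29.0 kcal/mol between the separate, relaxed molecules of the two sides, in electronic energy at ωB97M-V/def2-TZVP//B3LYP-D3(BJ)/def2-SVP in the gas phase. The blind forecast of -17.0 kcal/mol for the reaction energy in electronic energy between the separate, relaxed molecules of the two sides at ωB97M-V/def2-TZVP//B3LYP-D3(BJ)/def2-SVP in the gas phase lies 12.0 kcal/mol over the calculated value.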